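Notes to self on the loss of dihydrogen from the methyl group of `C=NC`. The forecaster thought at once of a carbon that gives up two hydrogens of its own. As drawn, the labelled reaction is `[CH3:4][N:2]=[CH2:5]>>[N+:2](=[CH2:5])=[CH-:4].[H][H]`. Both H4a and H4b sit on C4. C4-H4a breaks, C4-H4b breaks, and H4a-H4b forms. C4 stays joined to N2, and the product `[CH-:4]=[N+:2]=[CH2:5]` is drawn with a formal negative charge on C4 and a formal positive charge on N2. The other product is `[H][H]`.

The forecaster reasoned that taking both hydrogens from one saturated carbon should be among the costliest things a single molecule can do. It reasoned that the two hydrogens would have to approach each other while still attached to the same atom. The nitrogen lone pair was expected to take something off the cost, but the forecaster thought that no other group would help. The forecaster concluded that the barrier should stay close to the energy cost of the whole reaction. Because the forecaster judged the step to be strongly energy-consuming, it expected a late transition state that would look like the products. The forecaster pictured the new bond between the hydrogens as only a little stretched beyond free dihydrogen, and it pictured C4-H4b as markedly elongated.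

Now the calculation, geometry before energy. Three of the five named atoms, C4, H4a and H4b, make up the ring at the saddle point. The starting methyl group has a C4-H4a distance of 1.10 Å at the reactant end of the path and a C4-H4b distance of 1.11 Å. The optimised saddle point shows an H4a-H4b distance of 0.95 Å at the transition state. On that distance, the forecast of 1.00 Å for H4a-H4b was 0.05 Å too long, which counts as a hit. For reference, the released dihydrogen ends with an H4a-H4b distance of 0.76 Å at the product end of the path. The two bonds from carbon to hydrogen are worth setting side by side: C4-H4b at the transition state, 1.78 Å, is longer than C4-H4a, 1.27 Å. The blind forecast of 1.55 Å for C4-H4b at the transition state was 0.23 Å too short. The saddle point carries a single imaginary frequency of 1071i cm-1, and within that motion C4-H4b makes up 39% of the stretching of the three forming and breaking bonds in the imaginary mode.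

Next question for me: how high is the climb? A convention to keep in mind: what follows is electronic energy at M06-2X/def2-TZVP on geometries from B3LYP-D3(BJ)/def2-SVP in the gas phase wherever nothing else is named, with each barrier counted from the minimum at the reactant end of the path. The calculation finds an 88.0 kcal/mol barrier in electronic energy above the minimum at the reactant end of the path at M06-2X/def2-TZVP//B3LYP-D3(BJ)/def2-SVP in the gas phase. As to this height, the blind forecast of 88.0 kcal/mol for the barrier in electronic energy above the minimum at the reactant end of the path at M06-2X/def2-TZVP//B3LYP-D3(BJ)/def2-SVP in the gas phase was exactly right, which counts as a hit. The other end of the path lies at a reaction energy in electronic energy between the minima at the two ends of the path at M06-2X/def2-TZVP//B3LYP-D3(BJ)/def2-SVP in the gas phase that comes to 60.5 kcal/mol. At this level, the barrier lies further above the energy cost of the whole reaction than the forecaster expected.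

What remains is how far the bonds have come at the top. A word on definitions: by bond order is meant the Wiberg bond order in the IAO basis, by charge the IAO charge, at B3LYP-D3(BJ)/def2-SVP. Bond by bond, H4a-H4b has covered 42% of the way to its product bond order at the transition state, C4-H4a has covered 45% of the way to its product bond order, and C4-H4b has covered 62% of the way to its product bond order. Over all three, the three forming and breaking bonds have made 50% of their change in bond order on average. Regarding the position of the saddle point along the path, the blind forecast that the transition state would be late does not hold: this is a central transition state.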